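How high is the barrier to turning the rings of this compound past each other? Here is the molecule.

`[cH:7]1[c:2]([c:1]([S:5]C)ccc1)-[c:6]1[o:3]c[n:4][c:8]1-[c:11]1cc(OC)c(c(OC)[cH:10]1)OC`

The moving part is C6-C2, the bond joining the oxazole ring to the benzene ring that carries the methylthio group. The motion is a biaryl-type turn through the plane. Of the four atoms beside the axis, C1 bears a sulfur substituent, C7 bears a hydrogen, C8 bears an aryl ring and O3 is bare. In the flat form C8 lines up with C7, and O3 with C1. A neural network potential named OrbMol v2 yielded geometries and energies.

The forecaster, working from the drawing alone, took this passage to be the easier one, with S5 beside the bare O3 and H7 beside C8 and its aryl ring. The chief cost was judged to be the contact between H7 and C11, softened because outer angles on a five-membered ring splay wide and because the trimethoxyphenyl ring could turn further and let H7 sit over its face. On the other edge, S5 was thought to meet O3 at short distance with the methyl pointing away, and that contact seemed mildly attractive rather than repulsive. Regained conjugation between the rings was counted as paying back part of the strain. At the outset the forecaster pictured the rings clearly twisted but short of perpendicular, held there by the sulfur and the neighbouring aryl on one side and by conjugation on the other. The forecast therefore settled on a low barrier, most of it from the H7 contact and some from distortion of the neighbouring ring.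

Barriers start from the starting minimum, as gas-phase electronic energy, if nothing else is said. The computation finds a saddle point 6.8 kcal/mol above the start in electronic energy and a free energy barrier of 7.9 kcal/mol at 298 K (low modes after Grimme). The path was followed from a single initial conformer. The guess of 3.5 kcal/mol for the barrier in electronic energy came out 3.3 kcal/mol too low. The end lies at 0.2 kcal/mol in electronic energy against the start, which counts as level. In free energy at 298 K the end lies at 0.5 kcal/mol against the start.

As for the shape, the angle between the two ring planes reads 0° at the top, against about 85° at the outset and about 60° at the finish. For the twist at the start the guess came to 46°, about 39° too narrow. The torsion C8-C6-C2-C1 measures 180° at the top. C6-C2 stays at 1.47 Å throughout. On the edge where C8 faces C7, the closest contact at the top is C11···H7 at 2.36 Å. On the edge where O3 faces C1, the closest contact at the top is O3···S5 at 2.72 Å. At the top the angle C6-C2-C7 comes to 117°; it is 120° at the outset and 119° at the finish. The potential was trained to match ωB97M-V with def2-TZVPD. A turn about C11-C8 comes with the motion. The passage with C8 facing C1 was not computed.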